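Notes to self, reading the drawing. In `C=[C:9](C)[NH:7][CH:2]=[O:8]` the reacting atoms run C9, N7, C2, O8. C9 is the substituted alkene carbon of an isopropenyl group: it carries a methyl group and a doubly bonded methylene end, and its remaining bond goes to N7. N7 bears one hydrogen and links C9 to C2. C2 is a formyl carbon, with its own hydrogen and a double bond to O8, which makes the molecule a formamide with the isopropenyl group on nitrogen. The step as drawn: `C=[C:9](C)[NH:7][CH:2]=[O:8]>>[H]/[N:7]=[CH:2]/[O:8][C:9](=C)C`. What changes in this step is this: a carbon-oxygen bond forms, a carbon-nitrogen bond breaks, a carbon-nitrogen single bond becomes a double bond and a carbon-oxygen double bond becomes a single bond; the class of this step holds steps that start from one molecule, taken from two public data sets and computed anew, that share one pattern of such changes with it. In the steps of one class the same bonds change and the same ones share an atom; the members have at most 10 non-hydrogen atoms. Now the same changes by label. C9-O8 forms and N7-C9 breaks. N7-C2 rises to a double bond and C2-O8 drops to a single bond. The product is an imidate with the isopropenyl group on oxygen: O8 now bridges C2 and C9, and N7 bears nothing beyond C2 and its hydrogen. At the saddle point the reacting atoms C9, N7, C2 and O8 form a ring of four atoms. The geometries come from B3LYP-D3(BJ)/def2-SVP; the barriers, electronic energies in the gas phase, count from the minimum at the reactant end of the path. This step's barrier is 68.3 kcal/mol at M06-2X/def2-TZVP and 65.3 kcal/mol at ωB97M-V/def2-TZVP: it moves by -3.0 kcal/mol. That move has a median of -2.3 kcal/mol in its class (122 steps computed alike) and runs from -3.6 kcal/mol to -1.6 kcal/mol in eight of ten: this step lies inside that span. An estimate for a next step of the class computed alike: its barrier at M06-2X/def2-TZVP and the class's median on top, 1.3 kcal/mol either way, for the barrier at ωB97M-V/def2-TZVP; eight of ten or more of the counted steps bear that out. For this step the sum of 68.3 kcal/mol and the median is 66.0 kcal/mol; the barrier at ωB97M-V/def2-TZVP is 65.3 kcal/mol, 0.7 kcal/mol away, within the allowance; without the median the distance is 3.0 kcal/mol. This step is itself among the 122 steps counted.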